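`C1(=O)N(C)CC(O)=C1C(/C=C/C(=[CH:6]/[C@H:2]1[CH2:4][CH2:5][CH2:7][CH2:1][O:3]1)C)=O`

On C2 sit a hydrogen and C6, the first carbon of an unsaturated chain, while O3 and C4 are its neighbours inside the ring. From C6 a double bond leads to a carbon bearing a methyl group, and a second double bond then leads on to a ketone. That ketone is attached to a nitrogen ring carrying a hydroxy group, a second carbonyl and a methyl group on its nitrogen. The molecule is `C1(=O)N(C)CC(O)=C1C(/C=C/C(=[CH:6]/[C@H:2]1[CH2:4][CH2:5][CH2:7][CH2:1][O:3]1)C)=O`. Both energies and geometries rest on OrbMol v2, which is a neural network potential. The moving part is the saturated ring C2-C4-C5-C7-C1-O3, in which C1, C7, C5 and C4 carry hydrogens alone and C2 is the only ring carbon with a substituent. No bond forms or breaks: this is a tetrahydropyran ring leaving its chair. The drawing leaves several matters open. Which way does C6 point from the ring at the start? Is this chair the lower of the pair? What shape does the ring reach, how puckered is it along the way, and what does the passage cost? C6 on C2 is axial in the starting chair. Whether this chair is the lower of the two was not computed. The potential stands in for ωB97M-V/def2-TZVPD. A chair stands at the start and a twist-boat at the end. The total pucker of the ring reads 0.57 Å at the top of the barrier, against 0.56 Å in the chair and 0.77 Å in the twist-boat. Numbers mean gas-phase electronic energy, counted from the first minimum. The path out of the chair crosses a 9.7 kcal/mol barrier. The path began from one initial conformer. The end lies 5.1 kcal/mol above the start, and the twist-boat faces a barrier of 4.6 kcal/mol for the way back. The step stops short of the other chair, which was left out.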